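Question: for the fragmentation `[H]/N=[C:4](\[O:2]C)[CH:9](C)[C:8]#C>>C[CH:9]=[C:4]=N.C#[C:8][O:2]C`, what does a forecast made from the structures alone say about the barrier, the two bonds to oxygen and the place of the saddle point, and what does the calculation give for each?

The forecaster's first thought was that this should be a four-centre fragmentation. The drawn structures carry that reading. In the reactant `[H]/N=[C:4](\[O:2]C)[CH:9](C)[C:8]#C` the methoxy oxygen O2 is bonded to the imidate carbon C4. C4 is bonded to C9, which bears a methyl group and the alkynyl carbon C8. In going to `C[CH:9]=[C:4]=N` and `C#[C:8][O:2]C`, the bond O2-C8 forms, while C9-C8 breaks and C4-O2 breaks. The reacting atoms O2, C4, C9 and C8 form a ring of four atoms at the transition state.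

The forecaster reasoned that a ring this small would force poor orbital overlap. It pictured the oxygen lone pair having to swing onto the alkyne carbon almost at a right angle to the pi system that it should enter. In the forecaster's mistaken view the nitrogen lone pair could not assist a bond that would break in the plane of the double bond; in fact the lone pair lies in that plane, anti to C4-O2, and is well placed to assist. The forecaster thought that the methyl group on C9 would help only slightly, and that the methyl group on O2 would do little. The forecaster concluded that the barrier should be high, of the kind it would expect for a forbidden four-centre rearrangement.

On geometry, the forecaster expected C4-O2 to be stretched beyond its normal length at the saddle point but not yet gone. It reasoned that O2-C8 should be the longer of the two contacts, since oxygen would approach the alkyne carbon from an unfavourable angle. The forecaster judged that bond making and bond breaking would both be about midway, and it concluded that the transition state should be central.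

Now the calculation, beginning with geometry. The forming bond is taken up at the saddle point, where the optimised structure has an O2-C8 distance of 1.48 Å at the transition state. For reference, the ethynyl ether carries an O2-C8 distance of 1.30 Å at the product end of the path. On this length, the blind forecast of 2.00 Å for O2-C8 at the transition state was 0.52 Å too long.

The imidate bond to oxygen starts from a C4-O2 distance of 1.36 Å at the reactant end of the path. In the saddle-point structure one finds a C4-O2 distance of 1.94 Å at the transition state. The forecast of 1.90 Å for C4-O2 was 0.04 Å too short, which counts as a hit.

The third bond of the ring, the carbon-carbon bond to the alkynyl group, goes from a C9-C8 distance of 1.47 Å at the reactant end of the path to a C9-C8 distance of 1.56 Å at the transition state.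

How far has each bond come? A convention is needed here: by bond order is meant the Wiberg bond order in the IAO basis, by charge the IAO charge, at B3LYP-D3(BJ)/def2-SVP. On the forming side, O2-C8 stands at 67% of its change in bond order at the transition state. For the two bonds that break, C4-O2 stands at 68% of its change in bond order, and C9-C8 stands at 17% of its change in bond order. The bond orders themselves say the same of the breaking pair, because the bond order of C4-O2 at the transition state, 0.34, is smaller than that of C9-C8, 0.86. As for the sequence, along the path C9-C8 lags behind O2-C8, and along the path C9-C8 lags behind C4-O2. Along the path the bonds change in one stage. The computed measure of evenness is a synchronicity of 0.67 at the transition state. Over the whole set, on average the three forming and breaking bonds stand at 51% of their change in bond order at the transition state. Regarding the place of the saddle point on the path: the blind forecast that the transition state would be central holds: the saddle point is central.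

The charges on the ring atoms can be read in pairs. Oxygen carries -0.33 e on O2 at the reactant end of the path and -0.33 e on O2 at the transition state. The alkynyl carbon carries -0.02 e on C8 at the reactant end of the path and 0.06 e on C8 at the transition state.

What remains is the energy, and its convention comes first: unless something else is named, an energy here is an electronic energy at ωB97M-V/def2-TZVP on geometries from B3LYP-D3(BJ)/def2-SVP in the gas phase, and a barrier is counted from the minimum at the reactant end of the path. Between reactant and the two fragments the calculation finds a 46.3 kcal/mol reaction energy in electronic energy between the minima at the two ends of the path at ωB97M-V/def2-TZVP//B3LYP-D3(BJ)/def2-SVP in the gas phase. For the height of the saddle point, the geometry level itself yields an 82.4 kcal/mol barrier in electronic energy above the minimum at the reactant end of the path at B3LYP-D3(BJ)/def2-SVP in the gas phase. A second functional returns an 89.9 kcal/mol barrier in electronic energy above the minimum at the reactant end of the path at M06-2X/def2-TZVP//B3LYP-D3(BJ)/def2-SVP in the gas phase. The reference value of this answer is an 86.9 kcal/mol barrier in electronic energy above the minimum at the reactant end of the path at ωB97M-V/def2-TZVP//B3LYP-D3(BJ)/def2-SVP in the gas phase. Against that value, the blind forecast of 60.0 kcal/mol for the barrier in electronic energy above the minimum at the reactant end of the path at ωB97M-V/def2-TZVP//B3LYP-D3(BJ)/def2-SVP in the gas phase was 26.9 kcal/mol too low.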